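`C/[N:7]=[C:3](\C1OCCO1)[O:6][c:1]1ccccc1>>C[N:7]([C:3](C1OCCO1)=[O:6])[c:1]1ccccc1`

`C/[N:7]=[C:3](\c1ccc(C#N)cc1)[O:6][c:1]1ccccc1>>C[N:7]([C:3](c1ccc(C#N)cc1)=[O:6])[c:1]1ccccc1`

The pair shown is made of two reactions of a single class: each time, from left to right as drawn, a Chapman rearrangement.

The single change between the two structures is the group on C3: the 1,3-dioxolan-2-yl member carries a 1,3-dioxolan-2-yl ring there, and the 4-cyanophenyl member carries a 4-cyanophenyl ring. On the left-hand side of each reaction, C3 is joined to O6 by a single bond and to N7 by a double bond, O6 bears a phenyl ring through its ring atom C1, and N7 bears a methyl group. For both members, the right-hand side differs in the same four bonds. The new bond C1-N7 forms and C1-O6 breaks, so the phenyl ring stands on N7. C3-N7 drops to a single bond and O6-C3 rises to a double bond, which makes the right-hand side an amide with O6 as its carbonyl oxygen. On both sides, the changed group is bonded directly to C3, an atom whose bonds change. In the 1,3-dioxolan-2-yl member, the atom bonded to C3 is the carbon between the two oxygens of a five-membered ring. In the 4-cyanophenyl member, it is a carbon of a six-membered benzene ring, and the cyano group stands further off, at the para position of that ring.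

A difference of 1.0 kcal/mol or less is too close to call; above that, the lower reaction energy is the more negative or less positive one; both reaction energies are defined alike: the difference between the reactant and the product, each at its lowest located minimum, with the left-hand side subtracted; structures are not part of the comparison: reactants and products are those of B3LYP-D3(BJ)/def2-SVP, and so are the harmonic frequencies; only the kind of energy changes; level and medium stay B3LYP-D3(BJ)/def2-SVP and the gas phase; the conditions behind a free energy are an ideal gas at 1 atm for each molecule, and 298.15 K.

The 1,3-dioxolan-2-yl member has a reaction energy of -23.7 kcal/mol in electronic energy, the 4-cyanophenyl member one of -22.6 kcal/mol; the difference comes to 1.1 kcal/mol, and the lower value belongs to the 1,3-dioxolan-2-yl member.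

The reaction energies in free energy are -21.8 kcal/mol (the 1,3-dioxolan-2-yl member) and -22.3 kcal/mol (the 4-cyanophenyl member), 0.5 kcal/mol from each other: no lower member is named.

On paper, the 4-cyanophenyl member's reaction forwards and the 1,3-dioxolan-2-yl member's backwards add up to an exchange, whose energy is the 4-cyanophenyl member's reaction energy less the 1,3-dioxolan-2-yl member's.

The step from electronic energy to free energy changes the reaction energy of the 1,3-dioxolan-2-yl member by +1.9 kcal/mol and that of the 4-cyanophenyl member by +0.3 kcal/mol; the difference reads +1.1 kcal/mol in electronic energy and -0.5 kcal/mol in free energy and so changes by 1.6 kcal/mol.

From 132 reactions of this class 178 pairs were formed and counted: the median sizes are 1.0 kcal/mol for the shift of a reaction energy and 0.5 kcal/mol for the change of a difference; in eight pairs out of ten the change stays at 0.9 kcal/mol or less; of 67 pairs with a lower member in electronic energy, that member is still the lower in free energy in 55, the other one in none, and the call is too close in 12; the pairs counted for the class include this pair.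

Given a further pair from this class, estimate the difference in free energy by the one in electronic energy; eight times out of ten the two lie within 0.9 kcal/mol; the lower member stays the lower in 55 of 67 pairs that can be ranked; one reaction energy alone shifts by 1.0 kcal/mol in the median, at least double the 0.5 kcal/mol of a difference; the accuracy of the harmonic treatment is not what these counts test.

The rule, applied to this pair, misses by 1.6 kcal/mol, outside the 0.9 kcal/mol allowed; the ranking that can be given in electronic energy, with the 1,3-dioxolan-2-yl member lower, is too close to call in free energy.

How often such an estimate holds was counted on some computed cases of the class; for further cases it may hold less often.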